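Look at the two molecules as drawn, and begin with what sits on the atoms that will react. In `Br[c:1]1o[cH:5][cH:8][cH:4]1` the ring carbon C1 carries the bromine and is joined to the ring oxygen. C5, on the other side of that oxygen, carries a hydrogen. C4 and C8 are the two carbons that link C1 and C5 around the back of the five-membered ring. In `O=C[C:6](Cl)=[CH2:3]` the two ends of the carbon-carbon double bond differ: C6 carries the chlorine and the formyl group, and C3 is a methylene end.

What can these two molecules do with each other? C1 and C5 each take one end of the double bond, and there are two ways to pair them. In the ortho pairing, C1-C6 and C5-C3 form, and the carbon with the bromine meets the carbon with the chlorine. In the meta pairing, C1-C3 and C5-C6 form. In the ortho pairing C4-C8 rises to a double bond, while C6-C3, C1-C4 and C8-C5 each drop to a single bond.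

Each pairing has an exo and an endo form, and you now have four paths from the same two molecules, each with its own product: `O=C[C@@]1(Cl)C[C@@H]2C=C[C@@]1(Br)O2` for exo ortho, `O=C[C@@]1(Cl)C[C@]2(Br)C=C[C@H]1O2` for exo meta, `O=C[C@@]1(Cl)C[C@H]2C=C[C@]1(Br)O2` for endo ortho and `O=C[C@]1(Cl)C[C@]2(Br)C=C[C@H]1O2` for endo meta. On all four, the reacting atoms form a ring of six atoms at the transition state. What is open? How far has each new bond come at each transition state, and how high is each barrier?

You need two conventions for this. What follows is electronic energy at ωB97M-V/def2-TZVP on geometries from B3LYP-D3(BJ)/def2-SVP in the gas phase wherever nothing else is named, with each barrier counted from the separated molecules. By bond order is meant the Wiberg bond order in the IAO basis, at B3LYP-D3(BJ)/def2-SVP.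

Start with the exo ortho path. How far have its new bonds come? C1-C6 has covered 17% of the way to its product bond order at the transition state of the exo ortho path, and C5-C3 has covered 64% of the way to its product bond order. This path has a barrier of 18.0 kcal/mol in electronic energy above the separated molecules at ωB97M-V/def2-TZVP//B3LYP-D3(BJ)/def2-SVP in the gas phase on the exo ortho path.

Now the exo meta path, with the other pairing. C1-C3 has covered 59% of the way to its product bond order at the transition state of the exo meta path, and C5-C6 has covered 23% of the way to its product bond order. Here the calculation shows a barrier of 17.6 kcal/mol in electronic energy above the separated molecules at ωB97M-V/def2-TZVP//B3LYP-D3(BJ)/def2-SVP in the gas phase on the exo meta path.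

Next comes the endo ortho path. C1-C6 has covered 13% of the way to its product bond order at the transition state of the endo ortho path, and C5-C3 has covered 61% of the way to its product bond order. This path has a barrier of 16.5 kcal/mol in electronic energy above the separated molecules at ωB97M-V/def2-TZVP//B3LYP-D3(BJ)/def2-SVP in the gas phase on the endo ortho path.

Last, the endo meta path. C1-C3 has covered 59% of the way to its product bond order at the transition state of the endo meta path, and C5-C6 has covered 23% of the way to its product bond order. The computed structure comes to a barrier of 17.3 kcal/mol in electronic energy above the separated molecules at ωB97M-V/def2-TZVP//B3LYP-D3(BJ)/def2-SVP in the gas phase on the endo meta path.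

So what is the verdict? The four paths show a range of 1.5 kcal/mol between the lowest and the highest value of the barrier in electronic energy above the separated molecules at ωB97M-V/def2-TZVP//B3LYP-D3(BJ)/def2-SVP in the gas phase in the series. Take the exo paths beside the endo ortho path. From the exo ortho path to the endo ortho path the barrier in electronic energy above the separated molecules at ωB97M-V/def2-TZVP//B3LYP-D3(BJ)/def2-SVP in the gas phase goes down by 1.5 kcal/mol, from 18.0 kcal/mol to 16.5 kcal/mol. From the exo meta path to the endo ortho path the barrier in electronic energy above the separated molecules at ωB97M-V/def2-TZVP//B3LYP-D3(BJ)/def2-SVP in the gas phase goes down by 1.1 kcal/mol, from 17.6 kcal/mol to 16.5 kcal/mol. Now the two endo paths. The barrier in electronic energy above the separated molecules at ωB97M-V/def2-TZVP//B3LYP-D3(BJ)/def2-SVP in the gas phase of the endo ortho path and that of the endo meta path lie 0.8 kcal/mol apart, which counts as about the same. The endo ortho path and the endo meta path lie too close to name a winner.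

What sets the four transition states apart? Set them side by side: in rising order of the synchronicity at the transition state: the endo ortho path, 0.36; the exo ortho path, 0.43; the endo meta path, 0.55, and the exo meta path, 0.56, about the same. Which bond has come further on each path? On the ortho paths, at the transition state of the exo ortho path, C1-C6 is less advanced than C5-C3, and at the transition state of the endo ortho path, C5-C3 is further along than C1-C6. On the meta paths, at the transition state of the exo meta path, C1-C3 is further along than C5-C6, and C1-C3 is further along than C5-C6 at the transition state of the endo meta path.

Where does each transition state stand on its path? The transition state of the exo ortho path is central, and the transition state of the exo meta path is central. For the endo pair, the transition state of the endo ortho path is early, and the transition state of the endo meta path is central.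

And the products themselves? In rising order of the reaction energy in electronic energy between the separate, relaxed molecules of the two sides at ωB97M-V/def2-TZVP//B3LYP-D3(BJ)/def2-SVP in the gas phase: the exo meta path, -16.5 kcal/mol, and the exo ortho path, -15.8 kcal/mol, and the endo meta path, -15.7 kcal/mol, about the same; the endo ortho path, -14.5 kcal/mol.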